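Question: starting from `C[n:7]1[n:3][n:8][c:4](-c2ccccc2-c2ccccc2F)[n:9]1>>C[N-:7][N+:9]#[C:4]c1ccccc1-c1ccccc1F.[N:3]#[N:8]`, how high is the barrier, how long are the two breaking bonds at the transition state, and what does that transition state look like?

On seeing the structures, the forecaster thought that the ring would have to give up its stabilisation before dinitrogen could leave.

The drawing fixes the atoms. The reactant `C[n:7]1[n:3][n:8][c:4](-c2ccccc2-c2ccccc2F)[n:9]1` is a five-membered ring of four nitrogens and one carbon, bonded in the sequence N7, N3, N8, C4, N9 and back to N7. A methyl group stands on N7. C4 carries a biaryl group: a phenyl ring whose neighbouring position holds a second phenyl ring, and that second ring bears one fluorine next to the link. On the product side, N3 and N8 leave as `[N:3]#[N:8]`. N7, N9 and C4 stay joined in the chain of `C[N-:7][N+:9]#[C:4]c1ccccc1-c1ccccc1F`, which has a formal negative charge on N7, a formal positive charge on N9 and a triple bond from N9 to C4. The bonds C4-N8 and N7-N3 break.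

As drawn, from left to right, this step is a loss of dinitrogen from a 2,5-disubstituted tetrazole to a nitrile imine.

The forecaster reasoned that the strong triple bond of dinitrogen would help the overall balance, but that the transition state would still have to break up the ring. It thought the aryl group on C4 would conjugate with the developing nitrile imine and stabilise the transition state somewhat. It judged that the twist of the biaryl would weaken this help. The fluorine was expected to lie too far away to do much. The forecaster inferred its barrier from this balance.

For the geometry, the forecaster reasoned that N7-N3 would be the weaker bond because a nitrogen-nitrogen single bond should give way more easily. It expected N7-N3 to break ahead of C4-N8 and to be the longer of the two at the transition state. It pictured both distances midway between ring and separated fragments. The forecaster concluded that the transition state would be central.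

The calculation now takes these questions one after the other, beginning with the height of the climb. Energies keep to one convention: unless something else is named, an energy here is a free energy (low modes after Grimme, 1 M) at M06-2X/def2-TZVP on geometries from B3LYP-D3(BJ)/def2-SVP in the gas phase, and a barrier is counted from the reactant at its lowest located minimum. The calculation arrives at a barrier of 44.6 kcal/mol in free energy (low modes after Grimme, 1 M) above the reactant at its lowest located minimum at M06-2X/def2-TZVP//B3LYP-D3(BJ)/def2-SVP in the gas phase. The blind forecast of 39.0 kcal/mol for the barrier in free energy (low modes after Grimme, 1 M) above the reactant at its lowest located minimum at M06-2X/def2-TZVP//B3LYP-D3(BJ)/def2-SVP in the gas phase was 5.6 kcal/mol too low. For the drawn step as a whole there is a reaction energy of 6.9 kcal/mol in free energy (low modes after Grimme, 1 M) between the separate, relaxed molecules of the two sides at M06-2X/def2-TZVP//B3LYP-D3(BJ)/def2-SVP in the gas phase.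

Next come the two bonds that have to break, each from the ring to the saddle point. The path takes C4-N8 from a C4-N8 distance of 1.36 Å at the reactant end of the path to a C4-N8 distance of 1.81 Å at the transition state. The forecast of 1.95 Å for C4-N8 was 0.14 Å too long, which counts as a hit. The other ring bond, N7-N3, goes from an N7-N3 distance of 1.33 Å at the reactant end of the path to an N7-N3 distance of 2.14 Å at the transition state. The forecast of 2.10 Å for N7-N3 was 0.04 Å too short, which counts as a hit.

Distances alone leave open how much bonding remains at the saddle point, so the electrons come next. By bond order is meant the Wiberg bond order in the IAO basis, by charge the IAO charge, at B3LYP-D3(BJ)/def2-SVP. The bond order of C4-N8 at the transition state, 0.52, is larger than that of N7-N3, 0.35. The same structure has a bond order of 1.85 for C4-N9 at the transition state and a bond order of 2.50 for N3-N8.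

What of the charges on the nitrogens of the ring? The methylated nitrogen sets 0.15 e on N7 at the reactant end of the path against -0.17 e on N7 at the transition state. The ring nitrogen bonded to C4 that leaves with dinitrogen sets -0.22 e on N8 at the reactant end of the path against -0.07 e on N8 at the transition state.

The last question is the look of the transition state on the way from ring to products. Along the path the bonds change in one stage. The calculation reports a synchronicity of 0.91 at the transition state. C4-N8 has covered 62% of the way to its product bond order at the transition state, and N7-N3 has covered 74% of the way to its product bond order. On average the two breaking bonds stand at 68% of their change in bond order. The blind forecast that the transition state would be central does not hold: the saddle point is late.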